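`C[C:2]([C:8](=[O:3])[OH:4])=[C:5](N)N`

C5-O4 has to be made and C8-O4 has to be broken in `C[C:2]([C:8](=[O:3])[OH:4])=[C:5](N)N>>C[C:2](=[C:8]=[O:3])[C:5](N)(N)[OH:4]`. The bonds that change in this step: a carbon-oxygen bond forms, a carbon-oxygen bond breaks, a carbon-carbon single bond becomes a double bond and a carbon-carbon double bond becomes a single bond; the members of its class, steps that start from one molecule, drawn from two public data sets and recomputed here, share this pattern. The class takes in which changing bonds share an atom and leaves out all else in a structure; in size the members go up to 10 non-hydrogen atoms. The starting molecule is a carboxylic acid whose acid carbon, C8, carries O3 as the carbonyl oxygen and O4 as the hydroxyl oxygen, with a hydrogen on O4. C8 is joined to C2, which carries a methyl group and is double-bonded to C5. C5 carries two amino groups, and their nitrogens are the only heteroatoms on that carbon. O4 is the atom shared by both changing carbon-oxygen bonds, and C2 is the atom shared by both changing carbon-carbon bonds. In the step O4 passes from C8 to C5 and takes its hydrogen with it. C5-C2 drops to a single bond, and C8-C2 rises to a double bond. At the saddle point C2, C5, O4 and C8 form a ring of four atoms, and O3 lies outside it. The product is a ketene: C8 is bonded to C2 and O3 alone, and C5 has become a saturated carbon bearing two amino groups, the hydroxyl group and C2. The geometries come from B3LYP-D3(BJ)/def2-SVP; the barriers, electronic energies in the gas phase, count from the minimum at the reactant end of the path. The barrier of this step: 55.8 kcal/mol at M06-2X/def2-TZVP; 51.9 kcal/mol at ωB97M-V/def2-TZVP; the move, -3.9 kcal/mol. Of its class 302 steps are computed alike: for them that move has a median of -3.6 kcal/mol, and eight of ten lie between -4.7 kcal/mol and -2.9 kcal/mol: this step lies inside that span. For a next step of this class computed alike, add the class's median to its barrier at M06-2X/def2-TZVP and allow 1.1 kcal/mol either way for the barrier at ωB97M-V/def2-TZVP: eight of ten or more of the counted steps lay inside. Taken as it is, this step's barrier at M06-2X/def2-TZVP misses the one at ωB97M-V/def2-TZVP by 3.9 kcal/mol; with the median added it reads 52.2 kcal/mol and misses by 0.3 kcal/mol: within the allowance. This step is itself among the 302 steps counted.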